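The bonds to be made and broken are read from the labelled reaction `C[Se@@:9](=[O:8])[CH2:4]/[CH:6]=[CH:5]/C1CC1>>C[Se:9][O:8][C@H:5](C1CC1)[CH:6]=[CH2:4]`: C5-O8 is the new bond, and C4-Se9 is the bond that is lost. As drawn, from left to right, this step is a [2,3]-sigmatropic rearrangement of an allylic sulfoxide or selenoxide (the Mislow-Evans type). Reactant and product are isomers, and neither side carries a formal charge as drawn. The reactant is a selenoxide in which the selenium atom Se9 is drawn as a stereocentre. It bears a methyl group, the oxygen O8 through a double bond, and the methylene carbon C4. From C4 the allylic chain runs through C6 to C5. The double bond C5-C6 is drawn trans. C6 bears one hydrogen, and C5 bears one hydrogen and a cyclopropyl group, whose three-membered ring has no bond on the list of changes. O8 and C5 stand at the two ends of the chain O8, Se9, C4, C6, C5. At the saddle point these five reacting atoms form a ring. In the same step, C5-C6 drops to a single bond, C6-C4 rises to a double bond, and Se9-O8 drops to a single bond. What is new in the product is a terminal vinyl group, in which C4 is the methylene end, and a stereocentre at C5, which bears hydrogen, the cyclopropyl group, C6 and O8. Selenium is left with two single bonds, one to O8 and one to its methyl group, and is no longer drawn as a stereocentre. Counted from the reactant at its lowest located minimum: electronic energies, gas phase, geometries from B3LYP-D3(BJ)/def2-SVP throughout. Between B3LYP/def2-SVP and B3LYP-D3(BJ)/def2-SVP this step's barrier moves by -0.7 kcal/mol: from 9.7 kcal/mol to 9.0 kcal/mol. Its class, 114 steps computed alike, has a median of -0.8 kcal/mol for that change, with eight of ten from -1.5 kcal/mol to +0.1 kcal/mol: this step lies inside that span. The barrier at B3LYP/def2-SVP with the class's median added came within 0.9 kcal/mol of the barrier at B3LYP-D3(BJ)/def2-SVP in eight of ten or more of these steps: allow for as much on a next step of the class. For this step the sum is 8.9 kcal/mol and the barrier at B3LYP-D3(BJ)/def2-SVP 9.0 kcal/mol: 0.1 kcal/mol apart, within the allowance; without the median added the miss is 0.7 kcal/mol; this step is itself among the 114 steps counted.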